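`O=[N+]([O-])c1ccc([C:4]#[N+:7][N-:8][C:9](c2ccccc2)=[O:5])cc1`

Which bonds have to be made and broken among the labelled atoms C4, N7, N8, C9 and O5 can be read from the reaction as drawn: `O=[N+]([O-])c1ccc([C:4]#[N+:7][N-:8][C:9](c2ccccc2)=[O:5])cc1>>O=[N+]([O-])c1ccc(-[c:4]2[o:5][c:9](-c3ccccc3)[n:8][n:7]2)cc1`. As drawn, from left to right, this step is a ring closure of an N-acyl nitrile imine to a 1,3,4-oxadiazole.

One bond has to be made, C4-O5, and none has to be broken: each pair of neighbours in the chain C4, N7, N8, C9, O5 remains bonded from the reactant to the product. The reactant is an open chain of these five atoms, with an aryl group on each of its two carbons. C4 bears a para-nitrophenyl group and is joined to N7 by a triple bond. N7 carries a formal positive charge and N8 a formal negative charge, and a single bond joins the two nitrogens. N8 is joined by a single bond to C9, the carbonyl carbon of a benzoyl group, so C9 bears a phenyl ring and a double bond to O5. The atoms that have to meet are C4 and the carbonyl oxygen O5.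

Three bonds of the chain change their order. C4-N7 is a triple bond in the reactant and a ring bond in the product. C9-O5 is a carbonyl double bond in the reactant and a ring bond in the product. N8-C9, drawn single in the reactant, gains double-bond character.

The new C4-O5 bond closes a five-membered ring, in which O5 is bonded to both carbons and the two nitrogens stand side by side. Each ring carbon keeps its aryl group, and N7 and N8 bear no substituent and no formal charge.

Gas phase, electronic energies, barriers from the reactant at its lowest located minimum; the geometries come from B3LYP-D3(BJ)/def2-SVP. The barrier of this step: 6.1 kcal/mol at B3LYP-D3(BJ)/def2-SVP; 6.0 kcal/mol at B3LYP-D3(BJ)/def2-TZVP; the move, -0.1 kcal/mol. The 97 steps of its class computed alike show -0.2 kcal/mol in the median for that change, eight of ten between -0.9 kcal/mol and -0.1 kcal/mol: this step lies at the upper edge of that span. Between B3LYP-D3(BJ)/def2-SVP and B3LYP-D3(BJ)/def2-TZVP the class's median move is small, -0.2 kcal/mol: on a next step of this class computed alike it is the allowance that counts: 0.7 kcal/mol around the barrier at B3LYP-D3(BJ)/def2-SVP with the median added, as in eight of ten or more of these steps. For this step too the sum came within the allowance: 5.9 kcal/mol, 0.1 kcal/mol from its barrier at B3LYP-D3(BJ)/def2-TZVP; with nothing added the two barriers lie 0.1 kcal/mol apart; this step is itself among the 97 steps counted.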